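The forecaster could see the structures, the bonds that change, the level and the medium, and it saw no number from the calculation. The step in front of it is `c1ccc([CH:9]=[N+:1]=[N-:7])cc1.C[C:2]#[C:5]C(F)F>>C[C:2]1=[C:5](C(F)F)[C@H:9](c2ccccc2)[N:1]=[N:7]1`.

The step drawn here, read from left to right, is a 1,3-dipolar cycloaddition of a diazo compound to an alkyne.

Partner A is `[N-:7]=[N+:1]=[CH:9]c1ccccc1`, which bears N1, N7 and C9, and partner B is `C[C:2]#[C:5]C(F)F`, which bears C2 and C5. In partner A, C9 carries the phenyl ring, N1 is the central nitrogen and N7 is the terminal one. In partner B, C5 bears the difluoromethyl group and C2 bears the methyl group. C9-C5 and N7-C2 form, and a ring of five atoms closes: C2, C5, C9, N1 and N7. C5-C2 is a triple bond in partner B and a double bond in the product. C9-N1 is double in partner A and single in the product.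

What might the structures alone suggest? The forecaster reasoned that C9 should be the nucleophilic end of partner A. It thought that the phenyl group should strengthen this character, which is probably mistaken, as delocalisation into the ring tends to weaken it. It judged, probably wrongly, that the difluoromethyl group should make C5 the more electrophilic alkyne carbon; such a group usually makes the far carbon, here C2, the more electrophilic one. It assumed that the methyl group on C2 should be mildly donating. It concluded that C9-C5 should be the shorter forming bond at the transition state and that N7-C2 should be the longer one.

The forecaster judged the step to be strongly exothermic. It inferred that the transition state should come early, with both forming bonds still long. The forecaster pictured an activated alkyne meeting a reactive aryl diazo compound. It argued that the fluorinated substituent should lower the barrier somewhat.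

How long are the forming bonds at the saddle point? The optimised structure has C9-C5 measuring 2.25 Å at the transition state. The forecast of 2.22 Å for C9-C5 is 0.03 Å shorter than the calculated value and counts as a hit. The nitrogen-carbon contact comes next, with N7-C2 measuring 2.29 Å. The forecast of 2.50 Å for N7-C2 is 0.21 Å longer than the calculated value. The product has C9-C5 measuring 1.50 Å at the product end of the path and N7-C2 measuring 1.44 Å.

How far have the bonds come at that point? Bond orders are Wiberg bond orders in the IAO basis and charges are IAO charges, at B3LYP-D3(BJ)/def2-SVP. The bond order of C9-C5 at the transition state, 0.28, and that of N7-C2, 0.26, are about the same. C9-C5 has made 28% of its change in bond order at the transition state, and N7-C2 has made 24% of its change in bond order. Among the bonds already present in the partners, the calculation has C9-N1 with a bond order of 1.28, C5-C2 with a bond order of 2.47 and N7-N1 with a bond order of 2.28. Along the path the bonds change in one stage. On average the two forming bonds stand at 26% of their change in bond order at the transition state. On the place of the saddle point along the path, the blind forecast that the transition state would be early holds: this is an early transition state.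

Which pairing of frontier orbitals lies closer in energy? The gap from the HOMO of partner A to the LUMO of partner B at B3LYP-D3(BJ)/def2-SVP, 5.8 eV, is smaller than the gap from the HOMO of partner B to the LUMO of partner A at B3LYP-D3(BJ)/def2-SVP, 6.1 eV.

What remains is the energy of the step. Barriers are counted from the complex of the two partners; unless something else is named they are given in electronic energy, in the gas phase, at ωB97M-V/def2-TZVP//B3LYP-D3(BJ)/def2-SVP. The whole step comes with a reaction energy of -48.8 kcal/mol in electronic energy between the minima at the two ends of the path at ωB97M-V/def2-TZVP//B3LYP-D3(BJ)/def2-SVP in the gas phase. The climb to the saddle point is a barrier in electronic energy above the complex of the two partners at ωB97M-V/def2-TZVP//B3LYP-D3(BJ)/def2-SVP in the gas phase that comes to 19.3 kcal/mol. The blind forecast of 13.0 kcal/mol for the barrier in electronic energy above the complex of the two partners at ωB97M-V/def2-TZVP//B3LYP-D3(BJ)/def2-SVP in the gas phase lies 6.3 kcal/mol under the calculated value.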